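For the step `C/[CH:4]=[N+:1](/C)[O-:6].C/[CH:8]=[N:3]/C>>C[C@@H:4]1[N:1](C)[O:6][C@@H:8](C)[N:3]1C`, which bonds change between the labelled atoms, and how high is its barrier in two kinds of calculation?

Two new bonds have to be made, C4-N3 and O6-C8, while C4-N1 drops to a single bond and N3-C8 drops to a single bond. As drawn, from left to right, this step is a 1,3-dipolar cycloaddition of a nitrone to an imine.

In the nitrone, C4 carries one methyl group and one hydrogen and is double-bonded to N1. N1 carries a methyl group and the formal positive charge, and a single bond joins it to O6, which carries the formal negative charge. As drawn, the two methyl groups stand trans across the double bond. In the imine, C8 carries one methyl group and one hydrogen and is double-bonded to N3, which carries a methyl group. This molecule has no formal charges, and its two methyl groups also stand trans across the double bond as drawn.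

The two molecules join end to end: C4 of the nitrone bonds to N3 of the imine, and O6 of the nitrone bonds to C8 of the imine. At the saddle point the reacting atoms form a ring of five atoms, and the transition state is endo.

The product has a saturated ring of five atoms, in the order C4, N1, O6, C8, N3, made of two carbons, two nitrogens and one oxygen. The formal charges are gone, and C4 and C8 are now stereocentres of defined configuration, each bearing a methyl group and a hydrogen.

Electronic energies in the gas phase, barriers from the separated molecules; both levels on geometries from B3LYP-D3(BJ)/def2-SVP. -0.5 kcal/mol: by so much this step's barrier moves from M06-2X/def2-TZVP, 22.0 kcal/mol, to ωB97M-V/def2-TZVP, 21.5 kcal/mol. Eight of ten of the 56 steps of its class computed alike show a move between -1.1 kcal/mol and -0.2 kcal/mol, with a median of -0.7 kcal/mol: this step lies inside that span. A next step of this class computed alike: its barrier at M06-2X/def2-TZVP plus the class's median, give or take 0.5 kcal/mol, is what to expect at ωB97M-V/def2-TZVP: it held in eight of ten or more of these steps. On this step itself 22.0 kcal/mol with the median added gives 21.3 kcal/mol, 0.2 kcal/mol from the 21.5 kcal/mol at ωB97M-V/def2-TZVP: within that allowance; taken as it is, the barrier at M06-2X/def2-TZVP misses that at ωB97M-V/def2-TZVP by 0.5 kcal/mol; this step is itself among the 56 steps counted.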